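Notes to self on the epoxidation of `CN(C)/[CH:5]=[CH:1]/C#N` by `C[C:7](=[O:8])[O:6][OH:9]`. Read the drawing before anything else. C5 carries the dimethylamino group and C1 carries the cyano group, and the two carbons are joined by a double bond with these groups on opposite sides. In the peracid, O9 is the outer oxygen: it holds H9 and is bonded to O6, which is bonded to the carbonyl carbon C7, and C7 is double-bonded to O8.

The products are `CN(C)[C@@H:5]1[C@@H:1](C#N)[O:9]1` and `C[C:7]([OH:8])=[O:6]`. O9 ends up bridging the two carbons, so C5-O9 forms and C1-O9 forms, giving a three-membered ring of two carbons and one oxygen. C5-C1 drops to a single bond. On the peracid side O9-O6 breaks and O9-H9 breaks, and H9-O8 forms, so the hydrogen lands on what was the carbonyl oxygen. The acid's two oxygens swap roles: O6-C7 rises to a double bond and C7-O8 drops to a single bond. All of this is drawn as one step.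

Bookkeeping before any energy: the level is B3LYP-D3(BJ)/def2-SVP in the gas phase and the energies are given in electronic energy, unless something else is named; a barrier is counted from the separated molecules. The saddle point and the minima on both sides were optimised at that level only; every other level named below is a single point on those same structures.

How high is the barrier at the geometry's own level, and what does the step return? The saddle point has a barrier of 7.8 kcal/mol in electronic energy above the separated molecules at B3LYP-D3(BJ)/def2-SVP in the gas phase. For the whole step the calculation finds a reaction energy in electronic energy between the separate, relaxed molecules of the two sides at B3LYP-D3(BJ)/def2-SVP in the gas phase that comes to -34.5 kcal/mol.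

What comes out with the same basis set when the name carries no dispersion term? Here the single points give a barrier of 13.3 kcal/mol in electronic energy above the separated molecules at B3LYP/def2-SVP//B3LYP-D3(BJ)/def2-SVP in the gas phase. Against the home level, going from B3LYP-D3(BJ)/def2-SVP to B3LYP/def2-SVP//B3LYP-D3(BJ)/def2-SVP, in electronic energy in the gas phase, raises the barrier, counted from the separated molecules, by 5.5 kcal/mol. Its companion number is a reaction energy in electronic energy between the separate, relaxed molecules of the two sides at B3LYP/def2-SVP//B3LYP-D3(BJ)/def2-SVP in the gas phase that comes to -34.4 kcal/mol.

Now the other basis sets, with the dispersion term kept in the name. One of them yields a barrier of 6.8 kcal/mol in electronic energy above the separated molecules at B3LYP-D3(BJ)/6-31G(d)//B3LYP-D3(BJ)/def2-SVP in the gas phase, along with a reaction energy in electronic energy between the separate, relaxed molecules of the two sides at B3LYP-D3(BJ)/6-31G(d)//B3LYP-D3(BJ)/def2-SVP in the gas phase that comes to -33.7 kcal/mol. The other leaves a barrier of 9.7 kcal/mol in electronic energy above the separated molecules at B3LYP-D3(BJ)/def2-TZVP//B3LYP-D3(BJ)/def2-SVP in the gas phase, along with a reaction energy in electronic energy between the separate, relaxed molecules of the two sides at B3LYP-D3(BJ)/def2-TZVP//B3LYP-D3(BJ)/def2-SVP in the gas phase that comes to -32.4 kcal/mol. For that one, going from B3LYP-D3(BJ)/def2-SVP to B3LYP-D3(BJ)/def2-TZVP//B3LYP-D3(BJ)/def2-SVP, in electronic energy in the gas phase, raises the barrier, counted from the separated molecules, by 1.9 kcal/mol.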